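In the reactant, `C[Si](C)(C)O[C:5](=[CH:1]/[CH:9]=[CH2:11])/[CH:2]=[CH:8]\[CH3:4]`, seven carbons form an open chain with a methyl carbon, C4, at one end and a methylene carbon, C11, at the other, and the trimethylsilyloxy group sits on the middle carbon, C5. The product is `C[Si](C)(C)O[C:5](/[CH:1]=[CH:9]\[CH3:11])=[CH:2]/[CH:8]=[CH2:4]`. Stripped of labels, the two sides are one and the same structure. Hydrogen H4 moves from one end of the chain to the other: H4-C4 breaks and H4-C11 forms. Along the chain, C4-C8, C2-C5 and C1-C9 each rise to a double bond, while C8-C2, C5-C1 and C9-C11 each drop to a single bond.

As drawn, from left to right, this step is a [1,7]-sigmatropic hydrogen shift.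

Two questions are open. How high is the barrier of this step, and which number stands for it? And from which minimum does the count begin?

As the convention for this discussion, energies are given in electronic energy at ωB97M-V/def2-TZVP//B3LYP-D3(BJ)/def2-SVP in the gas phase, unless something else is named, and a barrier is counted from the reactant at its lowest located minimum. The calculation finds a barrier in electronic energy above the reactant at its lowest located minimum at ωB97M-V/def2-TZVP//B3LYP-D3(BJ)/def2-SVP in the gas phase that comes to 27.9 kcal/mol.

The vibrational terms come next. The zero-point term brings a barrier in electronic energy with zero-point energy above the reactant at its lowest located minimum at ωB97M-V/def2-TZVP//B3LYP-D3(BJ)/def2-SVP in the gas phase that comes to 25.3 kcal/mol. Going from electronic energy to electronic energy with zero-point energy at B3LYP-D3(BJ)/def2-SVP in the gas phase lowers the barrier, counted from the reactant at its lowest located minimum, by 2.6 kcal/mol. Enthalpy brings a barrier in enthalpy above the reactant at its lowest located minimum at ωB97M-V/def2-TZVP//B3LYP-D3(BJ)/def2-SVP in the gas phase that comes to 24.4 kcal/mol. Going from electronic energy to enthalpy at B3LYP-D3(BJ)/def2-SVP in the gas phase lowers the barrier, counted from the reactant at its lowest located minimum, by 3.5 kcal/mol. Free energy in the harmonic treatment comes with a barrier in free energy (harmonic, 1 atm) above the reactant at its lowest located minimum at ωB97M-V/def2-TZVP//B3LYP-D3(BJ)/def2-SVP in the gas phase that comes to 26.3 kcal/mol. Going from electronic energy to free energy (harmonic, 1 atm) at B3LYP-D3(BJ)/def2-SVP in the gas phase lowers the barrier, counted from the reactant at its lowest located minimum, by 1.6 kcal/mol.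

The treatment of low modes after Grimme gives each vibration an entropy between that of a harmonic oscillator and that of a free rotor, nearer the rotor the softer the vibration, and leaves zero-point energy and enthalpy harmonic. Under that treatment the step has a barrier in free energy (low modes after Grimme, 1 atm) above the reactant at its lowest located minimum at ωB97M-V/def2-TZVP//B3LYP-D3(BJ)/def2-SVP in the gas phase that comes to 26.3 kcal/mol.

The standard state is the remaining term. In the harmonic treatment, the change of standard state brings a barrier in free energy (harmonic, 1 M) above the reactant at its lowest located minimum at ωB97M-V/def2-TZVP//B3LYP-D3(BJ)/def2-SVP in the gas phase that comes to 26.3 kcal/mol. With the low modes after Grimme, it brings a barrier in free energy (low modes after Grimme, 1 M) above the reactant at its lowest located minimum at ωB97M-V/def2-TZVP//B3LYP-D3(BJ)/def2-SVP in the gas phase that comes to 26.3 kcal/mol.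

A further question concerns the count itself. The barriers quoted so far begin at the reactant at its lowest located minimum. The minimum at the reactant end of the path is a starting point of its own. Counted from it, the step has a barrier in electronic energy above the minimum at the reactant end of the path at ωB97M-V/def2-TZVP//B3LYP-D3(BJ)/def2-SVP in the gas phase that comes to 24.5 kcal/mol.

Where the path ends is the remaining question. The step carries a 1.0 kcal/mol reaction energy in electronic energy between the minima at the two ends of the path at B3LYP-D3(BJ)/def2-SVP in the gas phase. It carries a 1.1 kcal/mol reaction energy in electronic energy between the minima at the two ends of the path at ωB97M-V/def2-TZVP//B3LYP-D3(BJ)/def2-SVP in the gas phase.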